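I start with the drawing: `CCC(=O)[C:4]1=[CH:7][C@H:5](OC)[C:3]1=O>>CCC(=O)[C:4](/[CH:7]=[CH:5]\OC)=[C:3]=O`. The reactant holds a four-membered ring. C3, C4, C7 and C5 make up that ring. C3 is a carbonyl carbon inside the ring. C4 carries the propanoyl group. C5 carries a methoxy group and one hydrogen. C7 carries one hydrogen and is double-bonded to C4. On the right side of the arrow the ring is gone. I do the bookkeeping bond by bond. C3-C5 breaks. C3-C4 rises to a double bond, and C3 keeps its oxygen. C7-C5 rises to a double bond. C4-C7 drops to a single bond. The methoxy group now sits on a carbon-carbon double bond. I commit to that picture of the atoms.

The step drawn here, read from left to right, is an electrocyclic ring opening of a cyclobutenone to a vinylketene.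

Now the open questions. How high is the barrier of this step? Does that number stay put when I change the kind of energy? Which way does each change go? Where does the step end up?

I need a number now. What follows is electronic energy at ωB97M-V/def2-TZVP on geometries from B3LYP-D3(BJ)/def2-SVP in the gas phase, with each barrier counted from the minimum at the reactant end of the path, wherever nothing else is named. I begin with the bare electronic energy, and this step has a barrier of 32.2 kcal/mol at ωB97M-V/def2-TZVP//B3LYP-D3(BJ)/def2-SVP in the gas phase, in electronic energy, above the minimum at the reactant end of the path. I add the zero-point energy next, and I write down a barrier of 30.6 kcal/mol at ωB97M-V/def2-TZVP//B3LYP-D3(BJ)/def2-SVP in the gas phase, in electronic energy with zero-point energy, above the minimum at the reactant end of the path. Enthalpy is my next stop, with a barrier of 30.6 kcal/mol at ωB97M-V/def2-TZVP//B3LYP-D3(BJ)/def2-SVP in the gas phase, in enthalpy, above the minimum at the reactant end of the path. Then I go to free energy, and the harmonic treatment has a barrier of 30.8 kcal/mol at ωB97M-V/def2-TZVP//B3LYP-D3(BJ)/def2-SVP in the gas phase, in free energy (harmonic, 1 atm), above the minimum at the reactant end of the path.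

The low modes are my next concern. The treatment after Grimme places each vibration's entropy between that of a harmonic oscillator and that of a free rotor, closer to the rotor the softer the vibration, and it keeps zero-point energy and enthalpy harmonic. With that treatment I note a barrier of 30.6 kcal/mol at ωB97M-V/def2-TZVP//B3LYP-D3(BJ)/def2-SVP in the gas phase, in free energy (low modes after Grimme, 1 atm), above the minimum at the reactant end of the path.

The standard state is the last switch I can turn. Here I note a barrier of 30.6 kcal/mol at ωB97M-V/def2-TZVP//B3LYP-D3(BJ)/def2-SVP in the gas phase, in free energy (low modes after Grimme, 1 M), above the minimum at the reactant end of the path. The harmonic treatment at that standard state has a barrier of 30.8 kcal/mol at ωB97M-V/def2-TZVP//B3LYP-D3(BJ)/def2-SVP in the gas phase, in free energy (harmonic, 1 M), above the minimum at the reactant end of the path.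

Where does the step lead?

The step has a reaction energy of -13.2 kcal/mol at ωB97M-V/def2-TZVP//B3LYP-D3(BJ)/def2-SVP in the gas phase, in electronic energy, between the minima at the two ends of the path.

The ring opening shows a reaction energy of -17.0 kcal/mol at B3LYP-D3(BJ)/def2-SVP in the gas phase, in electronic energy, between the minima at the two ends of the path.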